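`C[C:9]1=[C:3](F)[CH2:8][C:1](=[O:5])[CH2:4]1>>C[C:9]([C:3](F)=[CH2:8])=[CH2:4].[C-:1]#[O+:5]`

`C[C:9]1=[C:3](Cl)[CH2:8][C:1](=[O:5])[CH2:4]1>>C[C:9]([C:3](Cl)=[CH2:8])=[CH2:4].[C-:1]#[O+:5]`

As drawn, from left to right, either reaction is a cheletropic loss of carbon monoxide from a cyclic ketone to a diene.

The single change between the two structures is the halogen on C3: fluorine in the fluoro member, chlorine in the chloro member. Each molecule is a five-membered cyclic ketone whose ring runs C1, C8, C3, C9, C4. C1 carries the carbonyl oxygen O5, C3 and C9 share the ring double bond, and C9 bears a methyl group. In both reactions the two ring bonds at the carbonyl carbon, C8-C1 and C4-C1, break, and no new bond forms between separate atoms. C8-C3 rises to a double bond, C9-C4 rises to a double bond, C1-O5 rises to a triple bond, and C3-C9 drops to a single bond. The halogen sits on C3, an atom directly bonded to C8, which is one of the two carbons that lose their bond to C1. The products are carbon monoxide, made up of C1 and O5, and an open-chain diene that keeps the halogen on C3 and the methyl group on C9.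

The geometries come from B3LYP-D3(BJ)/def2-SVP for both levels; for either member a barrier is the height above the reactant at its lowest located minimum; gaps of 1.0 kcal/mol or less are left uncalled; all barriers here are electronic energies in the gas phase. The barriers at B3LYP-D3(BJ)/def2-SVP are 54.4 kcal/mol for the fluoro member and 55.9 kcal/mol for the chloro member, a gap of 1.5 kcal/mol with the fluoro member as the lower. At ωB97M-V/def2-TZVP, the fluoro member has a barrier of 56.9 kcal/mol and the chloro member one of 58.1 kcal/mol: the fluoro member has the lower one, by 1.2 kcal/mol. With the change of level the fluoro member's barrier moves by +2.5 kcal/mol and the chloro member's by +2.2 kcal/mol; the gap between the two, counted as the chloro member's barrier less the fluoro member's, changes from +1.5 kcal/mol to +1.2 kcal/mol, by 0.3 kcal/mol. For the 320 pairs counted in this class, which 264 reactions make up, a gap moves by 0.4 kcal/mol in the median where a barrier moves by 2.5 kcal/mol (sizes alone), and by 0.8 kcal/mol or less in eight pairs of ten; the order that is called at B3LYP-D3(BJ)/def2-SVP, in 131 pairs, stands at ωB97M-V/def2-TZVP in 107, is turned round in none and is too close to call in 24; this pair is one of those counted. For a further pair of this class, the gap at B3LYP-D3(BJ)/def2-SVP stands for the gap at ωB97M-V/def2-TZVP, give or take 0.8 kcal/mol in eight cases of ten; the barriers themselves move at least twice as far: 2.5 kcal/mol in the median against 0.4 kcal/mol; none of these numbers says how accurate either level is. This pair's gap moves by 0.3 kcal/mol, within the 0.8 kcal/mol that eight of ten keep; the fluoro member has the lower barrier at B3LYP-D3(BJ)/def2-SVP and at ωB97M-V/def2-TZVP alike: the order holds.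

How often such an estimate holds was counted on some computed cases of the class; for further cases it may hold less often.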